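`CC(C)(C)[C:8]#[N+:3][N-:5][C:4](C)=[O:9]`

Let us start at the board with the left-hand structure and look at what hangs on each atom. C8 carries the tert-butyl group and is triple-bonded to N3, which bears the formal positive charge. N3 is joined to N5, which bears the formal negative charge. N5 is joined to C4, and C4 carries a methyl group and a double bond to O9. We write the whole change out: `CC(C)(C)[C:8]#[N+:3][N-:5][C:4](C)=[O:9]>>CC(C)(C)[c:8]1[o:9][c:4](C)[n:5][n:3]1`.

Now we read across. The drawn product holds a five-membered ring. Going round it, we meet C8, O9, C4, N5 and N3. The new bond in the drawing is C8-O9, the tert-butyl group stays on C8, and the methyl group stays on C4. Both formal charges are gone on the right. On the left, C8-N3 is drawn as a triple bond, C4-O9 as a double bond and N5-C4 as a single bond; on the right, each of these lies in the ring.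

The step drawn here, read from left to right, is a ring closure of an N-acyl nitrile imine to a 1,3,4-oxadiazole.

What do we want to ask of this step? How high is the saddle point above the reactant end? Does that height change when we change the level on fixed geometries, and by how much? And where does the path end in energy?

One saddle point can carry several numbers, each correct for its own level. We begin by naming ours. Our convention is this: energies are given in electronic energy at ωB97M-V/def2-TZVP//B3LYP-D3(BJ)/def2-SVP in the gas phase, unless something else is named, and a barrier is counted from the minimum at the reactant end of the path. The climb to the saddle point is a barrier in electronic energy above the minimum at the reactant end of the path at ωB97M-V/def2-TZVP//B3LYP-D3(BJ)/def2-SVP in the gas phase that comes to 3.4 kcal/mol.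

Now we leave the geometries alone, the saddle point and both minima, and change only how the energy is evaluated. The barrier in electronic energy above the minimum at the reactant end of the path in the gas phase, always with the saddle point and the minima on both sides as optimised at B3LYP-D3(BJ)/def2-SVP, comes to 4.9 kcal/mol at B3LYP-D3(BJ)/def2-SVP, 4.8 kcal/mol at B3LYP-D3(BJ)/def2-TZVP, 4.9 kcal/mol at M06-2X/6-31G(d), 5.1 kcal/mol at ωB97X-D/def2-TZVP and 3.4 kcal/mol at ωB97M-V/def2-TZVP.

Each of these can be held against the level that produced the geometries. We begin with a change of basis set on the same functional: in electronic energy in the gas phase, the change from B3LYP-D3(BJ)/def2-SVP to B3LYP-D3(BJ)/def2-TZVP//B3LYP-D3(BJ)/def2-SVP moves the barrier, counted from the minimum at the reactant end of the path, by 0.1 kcal/mol, which counts as about the same. A change of both functional and basis set comes next: in electronic energy in the gas phase, the change from B3LYP-D3(BJ)/def2-SVP to M06-2X/6-31G(d)//B3LYP-D3(BJ)/def2-SVP moves the barrier, counted from the minimum at the reactant end of the path, by 0.0 kcal/mol, which counts as about the same. The third comparison is of the same sort: in electronic energy in the gas phase, the change from B3LYP-D3(BJ)/def2-SVP to ωB97X-D/def2-TZVP//B3LYP-D3(BJ)/def2-SVP moves the barrier, counted from the minimum at the reactant end of the path, by 0.2 kcal/mol, which counts as about the same.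

Where does the step lead? We turn to the two ends of the path.

The step has a reaction energy in electronic energy between the minima at the two ends of the path at B3LYP-D3(BJ)/def2-SVP in the gas phase that comes to -33.3 kcal/mol.

The calculation gives a reaction energy in electronic energy between the minima at the two ends of the path at ωB97M-V/def2-TZVP//B3LYP-D3(BJ)/def2-SVP in the gas phase that comes to -40.8 kcal/mol.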